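Here is the step, `CO[C:9]1=[C:3](OC(C)(C)C)[CH2:5][S:7](=O)(=O)[CH2:1]1>>CO[C:9]([C:3](OC(C)(C)C)=[CH2:5])=[CH2:1].O=[S:7]=O`: what happens at the reacting atoms, and how high is the barrier?

Let us take it from the drawing. In the reactant, `CO[C:9]1=[C:3](OC(C)(C)C)[CH2:5][S:7](=O)(=O)[CH2:1]1`, walk round the ring and you pass five atoms: C9, C3, C5, S7 and C1. C9 and C3 share the ring's double bond. C9 carries a methoxy group and C3 carries a tert-butoxy group, so each carbon of that double bond has an oxygen on it. Next along the ring come the two methylene carbons, C1 bonded to C9 and C5 bonded to C3. S7 closes the ring between those methylene carbons, and it carries two oxygens of its own, each drawn with a double bond.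

Now look at the right-hand side of the arrow. One product is `[CH2:1]=[C:9](OC)[C:3](=[CH2:5])OC(C)(C)C`, an open chain of four carbons in the sequence C1, C9, C3, C5, with the methoxy group still on C9 and the tert-butoxy group still on C3. The other product is `O=[S:7]=O`, which holds S7 and its two oxygens. So S7 has left the carbon chain entirely: C5-S7 breaks and C1-S7 breaks. No new bond between two separate fragments appears anywhere in the drawing; the ring comes apart at S7. What remains is a change among the four carbons. C5-C3 rises to a double bond, C9-C1 rises to a double bond, and C3-C9 drops to a single bond. The two methylene carbons end as the two termini of the diene, each doubly bonded to a carbon that carries an oxygen. That is all the structures can tell you, and the height of the barrier has to come from the calculation.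

Each number in a solvent rests on single points at the gas-phase geometries, in electronic energy at B3LYP-D3(BJ)/def2-SVP, and is set against the gas phase; the barrier is counted from the minimum at the reactant end of the path; up to 0.5 kcal/mol counts as about the same. For this ring opening the calculation arrives at a barrier of 17.5 kcal/mol in the gas phase. Acetonitrile lowers the barrier by 0.4 kcal/mol in the conductor-like model and lowers it by 0.3 kcal/mol in SMD: both count as about the same as in the gas phase. Toluene leaves the barrier unchanged to the tenth of a kcal/mol in the conductor-like model and leaves it unchanged to the tenth of a kcal/mol in SMD: both count as about the same as in the gas phase. Acetonitrile and toluene leave the barrier about where the other does, 0.4 kcal/mol apart, both in the conductor-like model. The charges are IAO charges. The labelled atoms are C1, C3, C5, C9 and S7, the ring atoms of the reactant as drawn, and the bonds that change at them are C5-S7, C1-S7, C5-C3, C9-C1 and C3-C9. Signs aside, the labelled atoms bear 0.50 e less charge at the transition state than at the reactant end of the path. Of every 100 steps computed alike whose labelled atoms bear over 0.10 e less charge, signs aside, at the transition state, acetonitrile in the conductor-like model lowers the barrier in 31, leaves it about the same in 36 and raises it in 33: this step is one of the 36 with about the same barrier; in SMD acetonitrile leaves this step's barrier about the same. On the same geometries the more reliable ωB97M-V/def2-TZVP gives this step a gas-phase barrier of 30.8 kcal/mol.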